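On seeing `[C@H]1(n2cccc2[CH:8]=[O:1])[C@@H]([C@@H]([C@H](O1)CO)O)O.[OH:6][C:3](=O)[C@@H]1CCC[N:5]1/[CH:11]=[CH:10]\C>>[C@H:10](/[CH:11]=[N+:5]1\CCC[C@H]1[C:3]([O-:6])=O)([C@@H:8](c1n([C@@H]2O[C@@H]([C@@H](O)[C@H]2O)CO)ccc1)[OH:1])C` the forecaster thought of one coupled event: C10 would attack C8 while H6 moved from O6 to O1.

The change drawn is an addition of a proline enamine to an aldehyde.

What does the drawing itself settle? In the reactants C8 carries the doubly bonded O1 and stands on a pyrrole ring. C10 and C11 share the double bond of the enamine, C11 is bonded to the ring nitrogen N5, and H6 sits on O6 of the carboxylic acid group. In the product two bonds have formed, C8-C10 and O1-H6, and one has broken, H6-O6. O1-C8 and C11-C10 have dropped to single bonds, N5-C11 has risen to a double bond, N5 bears a positive charge and O6 a negative one.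

The drawing gives no height and no distance, and the forecaster had to reason toward both. The forecaster reasoned that a naked alkoxide had to be avoided in the gas phase, so proton transfer and bond formation should be tightly coupled. The forecaster judged the aldehyde a poor electrophile because the pyrrole nitrogen would donate electron density into the carbonyl group. It expected addition to destroy that conjugation. The iminium carboxylate product was thought to be unfavorable in the gas phase. The forecaster concluded that these features should give a late, product-like transition state. It expected the developing alkoxide to be strongly basic, and that should shift H6 toward O1 and stretch H6-O6. For the barrier it reasoned that pre-association of the two molecules would offset part of the electronic cost, while bringing them together should add an entropic penalty at standard pressure.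

What stands behind the numbers that answer this? Behind both energies and geometries stands a neural network potential, OrbMol v2. Barriers count from the separated molecules, in gas-phase free energy (low modes after Grimme, 298 K, 1 atm).

How do the two sides of the step compare? The calculation returns a reaction energy that comes to 13.1 kcal/mol between the separate, relaxed molecules of both sides. And how high is the saddle point? The step has a 26.0 kcal/mol barrier. The blind guess of 25.0 kcal/mol for the barrier lies 1.0 kcal/mol under the calculated value. One initial conformer underlies the barrier.

Next comes the geometry. How close do C8 and C10 stand at the saddle point? The optimised structure shows C8-C10 of length 1.92 Å in the transition structure. The guess of 1.95 Å for C8-C10 is 0.03 Å longer than the calculated value. The finished bond stands at a C8-C10 distance of 1.57 Å at the path's end.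

What does that contact amount to as a bond? Bond orders are of Wiberg's kind, taken from GFN2-xTB. For the new carbon-carbon link the saddle point shows a C8-C10 bond order of 0.45 in the transition state. What of the bonds around the enamine nitrogen? There the same structure has a C11-C10 bond order of 1.30 and an N5-C11 bond order of 1.46. And the two carbon-oxygen bonds among the reacting atoms, one in each molecule? They stand at an O1-C8 bond order of 1.33 and an O6-C3 bond order of 1.27.

That leaves the proton, and both of its partners have to be checked. On the receiving side the saddle point has O1-H6 of length 1.37 Å in the transition state and an O1-H6 bond order of 0.24. The hydroxyl group of the product has O1-H6 at 0.98 Å at the product end.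

And the bond that gives H6 up? The reactant side has H6-O6 of length 0.98 Å at the start of the path. The saddle point shows an H6-O6 bond order of 0.59 in the transition state and an H6-O6 distance of 1.08 Å at the saddle point. The forecast of 1.25 Å for H6-O6 is 0.17 Å longer than the calculated value. The potential approximates ωB97M-V with def2-TZVPD. To agree with DFT on similar steps, the energy of the saddle point was lowered by three tenths of a kcal/mol.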